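Two open-chain molecules meet here: a butadiene that carries a methoxy group at one end, and an aldehyde whose carbonyl group is joined to a vinyl group.

`CO/[CH:1]=[CH:4]/[CH:2]=[CH2:5].C=C[CH:6]=[O:3]>>C=C[C@H:6]1[CH2:5][CH:2]=[CH:4][C@H:1](OC)[O:3]1`

The product as drawn is a six-membered ring holding one oxygen atom and one double bond, with the methoxy group and the vinyl group on the two ring carbons next to that oxygen. Two bonds form, C5-C6 and C1-O3.

The reacting atoms form a ring of six atoms at the transition state, and its shape is exo. For the starting point of the path, where the path begins, the two partners lie side by side in one complex.

The IAO charges on the labelled atoms, at B3LYP-D3(BJ)/def2-SVP, in e, each at the reactant end of the path, at the transition state and at the product end: C5 -0.32, -0.30, -0.26; C2 -0.12, -0.09, -0.13; C4 -0.25, -0.23, -0.19; C1 0.10, 0.21, 0.26; C6 0.25, 0.16, 0.10; O3 -0.40, -0.50, -0.41.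

C1 is the end of the diene that bears the methoxy group, and in the product it sits between two oxygen atoms. In the calculation, among the labelled atoms C1 has become more positive by 0.11 e on the way to the transition state, more than any other.

Again reactant end, transition state, product end of the path: the Wiberg orders (IAO basis, at B3LYP-D3(BJ)/def2-SVP) of the bonds that change: C5-C6 0.00, 0.49, 0.98; C1-O3 0.01, 0.30, 0.96; C2-C4 1.13, 1.48, 1.91; C5-C2 1.86, 1.37, 1.02; C4-C1 1.68, 1.32, 0.99; C6-O3 1.84, 1.38, 0.93.

C5 is the methylene end of the diene and C6 is the carbonyl carbon, which keeps its vinyl group; O3 is the carbonyl oxygen. By the computed orders, among the bonds that form or break the one furthest along at the transition state is C5-C6, which forms, at 50% of its change in bond order; the one least far along is C1-O3, which forms, at 31%.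

A synchronicity of 1 would mean that the bonds that form or break (C5-C6 and C1-O3) have all gone through the same share of their change in bond order at the transition state; it is 0.77, and the bonds that only change their order are not counted in it.

Added up over the changing bonds that end at one atom, the Wiberg orders at the reactant end of the path, at the transition state and at the product end come to: C1 (C1-O3 and C4-C1): 1.69, 1.62, 1.95, at the transition state neither lowest nor highest by as much as 0.10.

For the closure of the ring through the carbonyl group the calculation finds a barrier of 22.1 kcal/mol in electronic energy above the separated molecules at ωB97M-V/def2-TZVP//B3LYP-D3(BJ)/def2-SVP in the gas phase.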